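`FC(F)(F)O[C:2]1=[C:6](Cl)[C:5](=[O:10])[C:7](=[O:3])[O:4]1>>[O+:3]#[C-:7].FC(F)(F)O[C:2](=[O:4])[C:6](Cl)=[C:5]=[O:10]`

`CC(=O)c1ccc([C:2]2=[C:6](Cl)[C:5](=[O:10])[C:7](=[O:3])[O:4]2)cc1>>CC(=O)c1ccc([C:2]([C:6](Cl)=[C:5]=[O:10])=[O:4])cc1.[C-:7]#[O+:3]`

As drawn, from left to right, either reaction is a loss of carbon monoxide from a furan-2,3-dione to an alpha-oxoketene.

The two structures differ at one position: the group on C2 is trifluoromethoxy in the trifluoromethoxy member and 4-acetylphenyl in the 4-acetylphenyl member. In the trifluoromethoxy member, an oxygen joins C2 to a carbon bearing three fluorines. In the 4-acetylphenyl member, a benzene ring is attached to C2 through one ring carbon, and the acetyl group stands on the ring carbon opposite. The rest of each reactant is the same furan-2,3-dione: a five-membered ring of C2, C6, C5, C7 and O4, with a double bond between C2 and C6, a chlorine on C6, a ketone carbonyl at C5 bearing O10, and a carbonyl carbon C7 bearing O3 and bonded to O4.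

In both members, two bonds break, O4-C7 and C7-C5, and no bond forms between atoms previously unbonded. C7 is thereby released with O3 as carbon monoxide, and C7-O3 rises to a triple bond. The varied group is bonded to C2, which is an end of neither breaking bond; C2 is bonded directly to O4, an end of O4-C7. In the ring that opens, O4-C2 rises to a double bond, C6-C2 drops to a single bond, and C5-C6 rises to a double bond. The second product is the alpha-oxoketene, in which C5 stands between O10 and C6, C6 carries the chlorine, and C2 is a carbonyl carbon bearing the varied group.

The two barriers have the same kind of zero: the reactant at its lowest located minimum; both media use one set of geometries, optimised in the gas phase; every barrier below is an electronic energy at B3LYP-D3(BJ)/def2-SVP; gaps of 1.0 kcal/mol or less are left uncalled. In the gas phase, the trifluoromethoxy member has a barrier of 17.9 kcal/mol and the 4-acetylphenyl member one of 35.0 kcal/mol: the two lie 17.1 kcal/mol apart, and the trifluoromethoxy member has the lower barrier. The trifluoromethoxy member comes to a barrier of 18.9 kcal/mol in a conductor-like polarizable continuum model of toluene, the 4-acetylphenyl member to one of 36.5 kcal/mol: the two lie 17.6 kcal/mol apart, and the trifluoromethoxy member has the lower barrier. The barriers move by +1.0 kcal/mol for the trifluoromethoxy member and by +1.5 kcal/mol for the 4-acetylphenyl member between the gas phase and the conductor-like model of toluene; the gap between the two, counted as the 4-acetylphenyl member's barrier less the trifluoromethoxy member's, changes from +17.1 kcal/mol to +17.6 kcal/mol, by 0.5 kcal/mol. Over 345 counted pairs, made of 238 reactions of this class, 1.6 kcal/mol is the median size of a barrier's move and 0.2 kcal/mol that of a gap's; eight of ten gaps move by 0.5 kcal/mol or less; counted over the 196 pairs whose gap is called in the gas phase: the same order in the conductor-like model of toluene in 185, the other order in none, too close to call in 11; this pair is one of those counted. As for a further pair of this class, the gap in the gas phase carries over to the conductor-like model of toluene as it is, within 0.5 kcal/mol in eight cases of ten; a single barrier is another matter: its median move, 1.6 kcal/mol, is at least twice the gap's, 0.2 kcal/mol; what is counted is what the change of medium does to a pair's gap, not the error of the continuum model. This pair's gap moves by 0.5 kcal/mol, within the allowance of 0.5 kcal/mol; the pair's order holds: the trifluoromethoxy member has the lower barrier in the gas phase and in the conductor-like model of toluene.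

How often such an estimate holds was counted on some computed cases of the class; for further cases it may hold less often.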